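`N#CC/[C:1]([CH2:3]C#N)=[O+:7]/[O-:9]`

Before anything else, what is on the page? C1 carries a cyanomethyl group and is bonded to C3 and to O7. C3 carries a cyano group and two hydrogens, one of them H3. O7 bears the positive formal charge, and O9, bonded to it, bears the negative one. With labels on the reacting atoms, the step is `N#CC/[C:1]([CH2:3]C#N)=[O+:7]/[O-:9]>>N#CC/[C:1](=[CH:3]/C#N)[O:7][OH:9]`. As drawn, from left to right, this step is a 1,4-shift of a hydrogen from the syn alkyl group of a carbonyl oxide to its end oxygen. The H3-O9 bond forms and the H3-C3 bond breaks. C3-C1 rises to a double bond and C1-O7 drops to a single bond.

How high must the hydrogen climb? The forecaster reasoned that the cyano group on C3 would make H3 more acidic than an ordinary alkyl hydrogen, and that this would suit a transfer to a negatively polarised end oxygen. It also expected the new double bond to be conjugated with the cyano group, which should lower both the transition state and the product. The forecaster reasoned that the bent path of the hydrogen between carbon and oxygen would leave a real barrier. The cyanomethyl group on C1 was thought to nudge the reactant upward relative to the product. For the overall energy, the forecaster expected the exchange of weak bonding at the end oxygen for the C3-C1 double bond and the H3-O9 bond to be clearly downhill. It expected the conjugation with the cyano group to add to that.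

Which barrier, though, and counted from where? Barriers are counted from the reactant at its lowest located minimum; unless something else is named they are given in electronic energy, in the gas phase, at ωB97M-V/def2-TZVP//B3LYP-D3(BJ)/def2-SVP. On that count, the calculation gives a barrier of 16.6 kcal/mol in electronic energy above the reactant at its lowest located minimum at ωB97M-V/def2-TZVP//B3LYP-D3(BJ)/def2-SVP in the gas phase. The blind forecast of 14.0 kcal/mol for the barrier in electronic energy above the reactant at its lowest located minimum at ωB97M-V/def2-TZVP//B3LYP-D3(BJ)/def2-SVP in the gas phase lies 2.6 kcal/mol under the calculated value.

Is there a second place to start the count? The path begins at a minimum of its own, and from there the saddle point stands at a barrier of 14.1 kcal/mol in electronic energy above the minimum at the reactant end of the path at ωB97M-V/def2-TZVP//B3LYP-D3(BJ)/def2-SVP in the gas phase.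

What happens to the figure when the method changes and the structures stay? Keeping the structures of the saddle point and of the minima on both sides as B3LYP-D3(BJ)/def2-SVP gave them, the barrier in electronic energy above the reactant at its lowest located minimum in the gas phase is 16.6 kcal/mol at B3LYP-D3(BJ)/def2-SVP, 18.8 kcal/mol at B3LYP/6-31G(d), 17.9 kcal/mol at B3LYP-D3(BJ)/def2-TZVP, 18.4 kcal/mol at M06-2X/6-31G(d) and 16.6 kcal/mol at ωB97M-V/def2-TZVP. Each of these can also be set against the level that made the geometries. In electronic energy in the gas phase, the change from B3LYP-D3(BJ)/def2-SVP to B3LYP/6-31G(d)//B3LYP-D3(BJ)/def2-SVP raises the barrier, counted from the reactant at its lowest located minimum, by 2.3 kcal/mol. For a second change of level, in electronic energy in the gas phase, the change from B3LYP-D3(BJ)/def2-SVP to B3LYP-D3(BJ)/def2-TZVP//B3LYP-D3(BJ)/def2-SVP raises the barrier, counted from the reactant at its lowest located minimum, by 1.4 kcal/mol. And for a third, in electronic energy in the gas phase, the change from B3LYP-D3(BJ)/def2-SVP to M06-2X/6-31G(d)//B3LYP-D3(BJ)/def2-SVP raises the barrier, counted from the reactant at its lowest located minimum, by 1.8 kcal/mol.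

Where does the step lead? The path ends with a -29.2 kcal/mol reaction energy in electronic energy between the minima at the two ends of the path at ωB97M-V/def2-TZVP//B3LYP-D3(BJ)/def2-SVP in the gas phase. Its two ends also show a -27.5 kcal/mol reaction energy in electronic energy between the minima at the two ends of the path at B3LYP-D3(BJ)/def2-SVP in the gas phase. The separate molecules have a -26.7 kcal/mol reaction energy in electronic energy between the separate, relaxed molecules of the two sides at ωB97M-V/def2-TZVP//B3LYP-D3(BJ)/def2-SVP in the gas phase. The blind forecast of -19.0 kcal/mol for the reaction energy in electronic energy between the separate, relaxed molecules of the two sides at ωB97M-V/def2-TZVP//B3LYP-D3(BJ)/def2-SVP in the gas phase lies 7.7 kcal/mol over the calculated value.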